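Let us begin at the reactant end of the path, before any bond has started to change. Take the step as drawn, with its labels: `CO[C:3]([CH2:2][C@H:9](c1ccccc1)[CH:8]=[CH2:7])=[CH2:1]>>CO[C:3](=[CH2:2])[CH2:1][CH2:7]/[CH:8]=[CH:9]\c1ccccc1`. The step drawn here, read from left to right, is a Cope rearrangement.

What do you have on the left? An open chain with two carbon-carbon double bonds, carrying a methoxy group and a phenyl group. Walk along it with me. C1 is a bare methylene end, double-bonded to C3. C3 carries the methoxy group and is singly bonded to C2, a methylene carbon. C2 is bonded to C9, the stereocentre of the molecule, which holds one hydrogen, the phenyl group and C8. C8 carries one hydrogen and is double-bonded to C7, the other methylene end. The six atoms to watch therefore run C1, C3, C2, C9, C8, C7.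

And on the right? Again an open chain, again with the methoxy group on C3 and the phenyl group on C9, but the atoms are joined differently. C2 is now a methylene end, double-bonded to C3. C3 is singly bonded to C1, C1 to C7, and C7 to C8. C8 and C9 share a double bond, each with one hydrogen, and that double bond is drawn cis, with C7 and the phenyl group on the same side. C9 is no longer a stereocentre.

Which bonds change, then? One bond forms: C7-C1 forms between the two methylene ends. One bond breaks: C9-C2 is lost. Four bonds change their order. C3-C1 drops to a single bond, and C7-C8 drops to a single bond. C8-C9 rises to a double bond, and C2-C3 rises to a double bond.

What stands at the reacting atoms? The methoxy group stands on C3, the middle atom of the run C1, C3, C2, and is bonded to neither C1 nor C2. The phenyl group stands on C9, one end of the bond that breaks; the other end, C2, carries only hydrogens. The bond that forms joins two carbons that carry no group at all. Between the two ends of the path lies a saddle point, and at it the six reacting atoms form a ring in the shape of a boat.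

How far a bond has come means the share that it has made of its change in Wiberg bond order between the path's two ends; energies are electronic, at B3LYP-D3(BJ)/def2-SVP, in the gas phase, counted from the minimum at the reactant end of the path. The barrier comes to 39.5 kcal/mol, the reaction energy to +1.2 kcal/mol. At the saddle point C7-C1 measures 2.23 Å (bond order 0.39) and C9-C2 measures 2.25 Å (bond order 0.37). On the mean the two forming and breaking bonds have come 50% of their way at the saddle point; the 509 steps of its class computed alike show a median of 49%, eight of ten between 47% and 53%: this step lies inside that span. These steps split at their median reaction energy, -2.0 kcal/mol: the half with the lower reaction energies has its saddle points at a median of 48%, the other half at 50%: in this class the bonds have come less far at the saddle points of the steps with the lower reaction energies; this step is of the half with the higher reaction energies. Three classes computed alike, in the order of their median reaction energies, each with that median and with the median of how far the bonds have come at its saddle points: 78 steps of the kind a Diels-Alder reaction with an alkyne as the dienophile: -54.9 kcal/mol, 29%; 43 steps of the kind a retro-Diels-Alder loss of an alkene from a bicyclooctadiene to an arene: -10.3 kcal/mol, 50%; this step's own class, 509 steps: -2.0 kcal/mol, 49%. A next step of this step's class has 4 points to allow for around the class's median: eight of ten or more of its steps keep within that; less far the lower that next step's reaction energy. On the same geometries the more reliable ωB97M-V/def2-TZVP gives this step a barrier of 47.2 kcal/mol.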